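Bonds to make and break in `C[C:1](=[CH2:9])[C-:4](c1ccc(Br)cc1)[N+:7](C)=[CH2:2]>>C[C:1]1=[C:4](c2ccc(Br)cc2)[N:7](C)[CH2:2][CH2:9]1`: C2-C9 forms, and no atom pair comes apart. The step drawn here, read from left to right, is a 1,5-electrocyclisation of a C-vinyl azomethine ylide. The reactant is an open-chain ylide with formal charges on two neighbouring atoms: minus on C4, plus on N7. C4 stands in the middle of the chain, bonded to C1 and N7 and carrying a phenyl ring with bromine para to C4. N7 holds a methyl group and a double bond to the methylene end C2. C1 holds a methyl group and a double bond to the other methylene end, C9. The product, `C[C:1]1=[C:4](c2ccc(Br)cc2)[N:7](C)[CH2:2][CH2:9]1`, is neutral: a five-membered ring of C1, C4, N7, C2 and C9, with one nitrogen in it. The new bond C2-C9 closes that ring between the two methylene ends. N7-C2 drops to a single bond, which leaves N7 a neutral nitrogen bonded to three carbons. C1-C9 drops to a single bond as well. C4-C1 rises to a double bond, the one double bond of the ring, with the bromophenyl ring on C4 and the methyl group on C1. Reaction energies are differences between the reactant and the product, each at its lowest located minimum; the geometries come from B3LYP-D3(BJ)/def2-SVP and stay the same at both levels; the energies are electronic, in the gas phase. At B3LYP-D3(BJ)/def2-SVP this step's reaction energy is -43.7 kcal/mol; at B3LYP-D3(BJ)/def2-TZVP it is -41.2 kcal/mol: the reaction energy shifts by +2.5 kcal/mol. Over 169 counted steps of this class, the median shift is +2.8 kcal/mol and eight of ten fall between +2.3 kcal/mol and +3.8 kcal/mol; this step is among those counted and lies inside that span. On a further step of the class, the reaction energy at B3LYP-D3(BJ)/def2-TZVP is estimated as the one at B3LYP-D3(BJ)/def2-SVP plus 2.8 kcal/mol, allowing 1.0 kcal/mol, as far as that span reaches from the median; such a margin covers the move from one level to the other and says nothing of the error left at the second. For this step the rule yields -43.7 kcal/mol plus 2.8 kcal/mol, that is -40.9 kcal/mol, against -41.2 kcal/mol at B3LYP-D3(BJ)/def2-TZVP; the difference, 0.3 kcal/mol, is inside the margin; without the median shift the two values lie 2.5 kcal/mol apart.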